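What does the transition state look like when the trifluoromethyl radical meets this substrate, and how large is the barrier?

Let us begin with the groups in the drawing: `[C@@H]1(C2=C(C)[C@H](CC2=O)O)[C@H]([C:5](C(=O)O1)=[CH2:6])CCC(=O)C.F[C:7](F)F>>C1(=O)C[C@H](O)C(C)=C1[C@H]1OC([C:5]([CH2:6][C:7](F)(F)F)[C@@H]1CCC(=O)C)=O`. The substrate holds a five-membered ring with an ester group in it. C5 belongs to that ring, bonded to the ester's carbonyl carbon and to a ring carbon that carries a side chain with a ketone. C6 is a methylene carbon outside the ring, with two hydrogens and a double bond to C5. C7 is the radical carbon, and it bears three fluorines. Between the two sides, C6-C7 forms and C6-C5 drops to a single bond. In the product, C5 carries the unpaired electron.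

In kind, the step is an addition of a carbon radical at the methylene end of an alkene that bears a carbonyl group.

What could one foresee from the structures alone? The forecaster thought that the radical is very reactive and that it forms a strong bond to carbon. The forecaster reasoned that attack at C6 should be easy, since this carbon carries only hydrogens. The forecaster expected a strongly exothermic step with a stabilised radical at C5. The forecaster judged the polar match to be poor, with an electrophilic radical meeting an alkene made electron-poor by the ester group. It thought the exothermic drive should outweigh this mismatch. The forecaster concluded that the barrier and the forming bond should both reflect an early, reactant-like transition state.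

Now to the geometry. The optimised saddle point has a C6-C7 separation of 2.46 Å at the saddle. The forecast of 2.40 Å for C6-C7 came out 0.06 Å too short. For the double bond of the substrate, the computation shows a C6-C5 distance of 1.32 Å at the reactant end, a C6-C5 distance of 1.34 Å at the transition state and a C6-C5 distance of 1.48 Å in the path's last minimum.

Next comes the question of height. Gas-phase electronic energy is meant, measured from the complex of the two partners. The neural network potential OrbMol v2 gave energies and structures. The calculation finds a 2.0 kcal/mol barrier. The blind guess of 3.0 kcal/mol for the barrier was 1.0 kcal/mol too high. The step as a whole has a reaction energy that comes to -42.2 kcal/mol from the first minimum to the last. The barrier is counted from one arrangement and conformer of the partners, and a lower one may exist. The potential was trained to match ωB97M-V in def2-TZVPD.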